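`C/[N+:7]([CH2-:4])=[CH:5]/C#N.C[C:8]#[C:2]C=O`

The bonds to be made are C5-C8 and C4-C2, and they join the two molecules of `C/[N+:7]([CH2-:4])=[CH:5]/C#N.C[C:8]#[C:2]C=O>>C[N:7]1[CH2:4][C:2](C=O)=[C:8](C)[C@H:5]1C#N`. As drawn, from left to right, this step is a 1,3-dipolar cycloaddition of an azomethine ylide to an alkyne.

What is the first molecule? `[CH2-:4]/[N+:7](C)=[CH:5]\C#N` is a chain of three atoms, C4, N7 and C5. N7 stands in the middle with a formal positive charge and carries a methyl group. C4 is a methylene end with a formal negative charge, joined to N7 by a single bond as drawn. C5 bears one hydrogen and a cyano group, and is joined to N7 by a double bond as drawn.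

What is the second molecule? `C[C:8]#[C:2]C=O` is an alkyne with its triple bond between C8 and C2. C8 bears a methyl group and C2 a formyl group, and neither of these two carbons carries a hydrogen.

Which atom meets which? The labels pair C5, the carbon with the cyano group, with C8, the carbon with the methyl group. They pair C4, the methylene end, with C2, the carbon with the formyl group.

What becomes of the bonds already there? C8-C2 drops from a triple to a double bond. No bond breaks outright: every atom keeps the neighbours it had.

What is new in the product? `C[C:8]1=[C:2](C=O)[CH2:4][N:7](C)[C@@H:5]1C#N` holds a five-membered ring of N7, C4, C2, C8 and C5, closed by the two new bonds. N7 is now a neutral ring nitrogen with three single bonds, one of them to its methyl group, and C5 is a stereocentre bearing its hydrogen and its cyano group.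

Both barriers are electronic energies in the gas phase, counted from the complex of the two partners, on geometries from B3LYP-D3(BJ)/def2-SVP. The barriers here count from the complex to which the two molecules first bind: at B3LYP-D3(BJ)/def2-SVP it lies 12.2 kcal/mol below them, and from them the barrier would read -3.7 kcal/mol, a negative number. The depth of the complex is no sharp number here: in a double-zeta basis close partners borrow each other's basis functions, and that lowers both the complex and the transition state by a few kcal/mol against the separated molecules.

This step's barrier is 8.5 kcal/mol at B3LYP-D3(BJ)/def2-SVP and 8.4 kcal/mol at B3LYP-D3(BJ)/def2-TZVP: it moves by -0.1 kcal/mol. For that change the class's median is +0.9 kcal/mol over 137 steps computed alike; eight of ten lie between +0.2 kcal/mol and +1.4 kcal/mol; this step lies under the lower end of that span. Add the class's median to a barrier at B3LYP-D3(BJ)/def2-SVP: in eight of ten or more of these steps the sum lay within 0.7 kcal/mol of the barrier at B3LYP-D3(BJ)/def2-TZVP; on a next step of the class allow for as much. This step's own sum, 9.4 kcal/mol, misses its barrier at B3LYP-D3(BJ)/def2-TZVP by 1.0 kcal/mol: more than the allowance; taken as it is, the barrier at B3LYP-D3(BJ)/def2-SVP misses that at B3LYP-D3(BJ)/def2-TZVP by 0.1 kcal/mol; this step is itself among the 137 steps counted.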